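What stands on the reacting atoms? In `C[C:3](C)(C)[CH:5]=O` the quaternary carbon C3 carries three methyl groups and is bonded to the formyl carbon C5, which bears one hydrogen and a doubly bonded oxygen. In `O=[C:4]=[CH2:1]` the methylene carbon C1 is doubly bonded to C4, and C4 is doubly bonded to oxygen.

Which bonds must change to give `C[C:3](C)(C)[C:4](=O)[CH2:1][CH:5]=O`? C3-C5 breaks. C3-C4 forms and C1-C5 forms. The product has the C1 methylene group set between the ketone carbon C4 and the formyl carbon C5. The reacting atoms C1, C4, C3 and C5 form a ring of four atoms at the transition state.

What would one expect from the structures alone? The forecaster reasoned that a four-centre exchange between closed-shell neutral molecules should cost a great deal of energy. It thought that the tert-butyl group should migrate readily, since it could bear cationic or radical character. The forecaster argued that the tight four-membered arrangement around a quaternary carbon would nonetheless keep the barrier up. The forecaster pictured C3 lying between C5 and C4 at the saddle point. It reasoned that the stabilised tert-butyl fragment could detach substantially before rebinding, so C3-C5 should be stretched beyond a normal single bond. The forecaster expected C3-C4 to remain long as well, since repulsion would hinder the approach of C3 to C4. It concluded that the break of C3-C5 should be further along than the making of C3-C4.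

Bond orders (Wiberg, IAO basis) and IAO charges are ours, at B3LYP-D3(BJ)/def2-SVP on the geometries of the RGD1 data set. The saddle point and the energies are that set's own: electronic energies at B3LYP-D3/TZVP in the gas phase, each side as the set optimised it, each molecule on its own. The set assigned the saddle point to this reaction with a trained classifier, and it reports no path followed from it at a DFT level.

How long are the three bonds at the saddle point? The optimised structure has C3-C4 at 2.53 Å and C1-C5 at 1.64 Å and C3-C5 at 2.10 Å at the transition state. For the new bond to the tert-butyl carbon: the forecast of 2.45 Å for C3-C4 came out 0.08 Å too short, which counts as a hit. The forecast of 2.30 Å for C3-C5 came out 0.20 Å too long.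

How far has each bond come? By the computed bond orders, C1-C5 stands at 75% of its change in bond order, and at the transition state, C1-C5 is further along than C3-C5. Turning to the two bonds at C3: the blind forecast that C3-C5 would be further along than C3-C4 at the transition state holds: C3-C5 is further along than C3-C4 at the transition state; by the shares of their change, 53% for C3-C5 and 20% for C3-C4. As a whole, on average the three forming and breaking bonds stand at 49% of their change in bond order, and the saddle point is central.

How high is the climb? The calculation finds a barrier of 64.6 kcal/mol above the separate reactants. On that height, the blind forecast of 70.0 kcal/mol for the barrier came out 5.4 kcal/mol too high.

How do the two sides compare? The step comes with a -21.6 kcal/mol reaction energy. The way back faces a reverse barrier of 86.2 kcal/mol above the product.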